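`C=[C:1](/[N:4]=[CH:3]\C)[NH:6]C`

Student: I have one saddle point for this ring closure; how much does its barrier move when the same geometries are given to other functionals?

Tutor: Begin with the bonds. One bond has to be made, and it is N6-C3, which forms between the methylamino nitrogen and the imine carbon. As drawn, nothing breaks. Here is the whole step with its labels: `C=[C:1](/[N:4]=[CH:3]\C)[NH:6]C>>[CH2-][C:1]1=[N:4][C@H:3](C)[N@@H+:6]1C`.

Read the reactant `C=[C:1](/[N:4]=[CH:3]\C)[NH:6]C` along its chain. C1 carries a terminal methylene group, the amine nitrogen N6 and the imine nitrogen N4. N4 is doubly bonded to C3, and C3 bears a methyl group and one hydrogen. N6 has a methyl group and one hydrogen of its own.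

Now read the product `[CH2-][C:1]1=[N:4][C@H:3](C)[N@@H+:6]1C`. N6 is joined to C3, so a ring of four atoms closes: C1, N4, C3, N6. C3-N4 drops to a single bond, as does the bond from C1 to the methylene carbon, and C1-N4 rises to a double bond. N6 keeps its hydrogen and its methyl group, has four bonds and is drawn with a positive charge. The methylene carbon outside the ring is drawn with a negative charge. At the saddle point the reacting atoms form that ring of four atoms as well.

What is open, then? How high is the climb to this saddle point? Where does the product end of the path lie? How does each answer move from one functional to another?

A convention comes before any energy: energies are given in electronic energy at B3LYP-D3(BJ)/def2-SVP in the gas phase, unless something else is named, and a barrier is counted from the minimum at the reactant end of the path.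

For the geometry's own level the calculation gives a barrier of 52.6 kcal/mol in electronic energy above the minimum at the reactant end of the path at B3LYP-D3(BJ)/def2-SVP in the gas phase. For the product end it gives a reaction energy of 46.4 kcal/mol in electronic energy between the minima at the two ends of the path at B3LYP-D3(BJ)/def2-SVP in the gas phase.

Next take the same functional and the same basis set, with the dispersion term left off. As for the climb, going from B3LYP-D3(BJ)/def2-SVP to B3LYP/def2-SVP//B3LYP-D3(BJ)/def2-SVP, in electronic energy in the gas phase, moves the barrier, counted from the minimum at the reactant end of the path, by 0.7 kcal/mol, which counts as about the same. The calculation also gives a reaction energy of 47.2 kcal/mol in electronic energy between the minima at the two ends of the path at B3LYP/def2-SVP//B3LYP-D3(BJ)/def2-SVP in the gas phase.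

Then comes another functional with another basis set. There, going from B3LYP-D3(BJ)/def2-SVP to M06-2X/def2-TZVP//B3LYP-D3(BJ)/def2-SVP, in electronic energy in the gas phase, moves the barrier, counted from the minimum at the reactant end of the path, by 0.1 kcal/mol, which counts as about the same. For the product end the calculation gives a reaction energy of 43.5 kcal/mol in electronic energy between the minima at the two ends of the path at M06-2X/def2-TZVP//B3LYP-D3(BJ)/def2-SVP in the gas phase.

A third functional uses that second basis set too. With it, going from B3LYP-D3(BJ)/def2-SVP to ωB97M-V/def2-TZVP//B3LYP-D3(BJ)/def2-SVP, in electronic energy in the gas phase, lowers the barrier, counted from the minimum at the reactant end of the path, by 1.3 kcal/mol. For the product end the calculation gives a reaction energy of 42.8 kcal/mol in electronic energy between the minima at the two ends of the path at ωB97M-V/def2-TZVP//B3LYP-D3(BJ)/def2-SVP in the gas phase.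

To have the four barriers side by side: on the geometries optimised at B3LYP-D3(BJ)/def2-SVP, the saddle point's and those of the minima on both sides, the barrier in electronic energy above the minimum at the reactant end of the path in the gas phase comes to 53.3 kcal/mol at B3LYP/def2-SVP, 52.7 kcal/mol at M06-2X/def2-TZVP, 51.3 kcal/mol at ωB97M-V/def2-TZVP and 52.6 kcal/mol at B3LYP-D3(BJ)/def2-SVP.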